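`C=C1[CH-:5][C@@H:7](N)[N+:6]1=C`

The bonds to be remade are C7-N6 and C5-C7, in this reaction: `C=C1[CH-:5][C@@H:7](N)[N+:6]1=C>>C=C(/[CH:5]=[CH:7]/N)[N:6]=C`. What changes in this step is this: a carbon-nitrogen bond breaks and a carbon-carbon single bond becomes a double bond; the class of this step holds steps that start from one molecule, taken from a public data set and computed anew, that share one pattern of such changes with it. Of a structure only the changing bonds, and which of them have an atom in common, decide on membership; 10 non-hydrogen atoms is the largest member's size. The reactant is a four-membered ring of C5, C7, N6 and one carbon without a label, and it carries two formal charges. C5 bears one hydrogen and the negative charge, and its other ring neighbour is the unlabelled carbon, which has a double bond to a methylene end outside the ring. C7 is a stereocentre between C5 and N6, with one hydrogen and an amino group on it. N6 bears the positive charge, and beyond its two ring bonds it has a double bond to a second methylene end. C7-N6 breaks, and the ring opens. C5-C7 rises to a double bond. The product is an uncharged open chain whose new feature is that double bond, drawn trans, with C5 bearing one hydrogen and the unlabelled carbon, C7 bearing one hydrogen and the amino group, and N6 holding two neighbours. The two barriers told here count from the minimum at the reactant end of the path; in this class one molecule passes through the saddle point; all at B3LYP-D3(BJ)/def2-SVP in the gas phase, the geometries and harmonic frequencies too. The energy that vibrations keep at absolute zero, the zero-point energy, differs between starting point and saddle point: that difference is added to the electronic barrier. With zero-point energy the barrier of this step reads 0.4 kcal/mol, in electronic energy 1.1 kcal/mol: they differ by the correction, -0.7 kcal/mol. 74 steps counted for the class: a median correction of -1.1 kcal/mol, four in five between -1.4 kcal/mol and -0.7 kcal/mol; this step's correction lies at the upper end of that range. With 1.1 kcal/mol taken off, the electronic barrier met the barrier with zero-point energy within 0.4 kcal/mol in at least four of five counted steps; the same serves for a further step of the class. Applied here the rule yields 0.0 kcal/mol, the calculation 0.4 kcal/mol; that leaves 0.4 kcal/mol, which is inside the margin.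

How often such an estimate holds was counted on some computed cases of the class; for further cases it may hold less often.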